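Which bonds have to be made and broken in `CO/[CH:8]=[CH:6]/[CH2:4][B:1](OC)OC.FC(F)[CH:5]=[O:9]>>CO[C@@H:8]([CH:6]=[CH2:4])[C@H:5](C(F)F)[O:9][B:1](OC)OC`? C8-C5 and B1-O9 have to form, and C4-B1 has to break. Three more bonds change their order as drawn: C6-C4 rises to a double bond, C8-C6 drops to a single bond, and O9-C5 drops to a single bond. The boron atom B1 moves from C4 to O9, the methoxy group stays on C8, and the difluoromethyl group stays on C5. As drawn, from left to right, this step is an allylboration of an aldehyde.

What has to be known before any barrier means anything? First, which structures the energies belong to. The saddle point and the minima on both sides were optimised at B3LYP-D3(BJ)/def2-SVP in the gas phase, and at that saddle point the reacting atoms form a ring of six atoms, in a boat shape. Every other level in this account is a single point on those geometries.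

That leaves three open questions. How high is the barrier at the level of the geometry? What happens to it when the starting point changes? And what does each further level give for the barrier and for the reaction energy?

One convention comes first: barriers are counted from the separated molecules; unless something else is named they are given in electronic energy, in the gas phase, at B3LYP-D3(BJ)/def2-SVP. For this step the calculation gives a 1.4 kcal/mol barrier in electronic energy above the separated molecules at B3LYP-D3(BJ)/def2-SVP in the gas phase. How high is the saddle point above the complex of the two partners? The climb comes out as a 12.0 kcal/mol barrier in electronic energy above the complex of the two partners at B3LYP-D3(BJ)/def2-SVP in the gas phase. Counted from the complex of the two partners the barrier in electronic energy at B3LYP-D3(BJ)/def2-SVP in the gas phase is 10.6 kcal/mol higher than counted from the separated molecules. Keep basis-set superposition in mind: with a double-zeta basis, partners that sit close use each other's basis functions, so the complex and the saddle point both come out a few kcal/mol too low relative to the separated molecules. And the energy of the whole step, product against reactants? The step comes with a reaction energy in electronic energy between the separate, relaxed molecules of the two sides at B3LYP-D3(BJ)/def2-SVP in the gas phase that comes to -50.2 kcal/mol.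

Is a number from one level enough? A further level comes next. For the saddle point the calculation has a 2.4 kcal/mol barrier in electronic energy above the separated molecules at M06-2X/6-31G(d)//B3LYP-D3(BJ)/def2-SVP in the gas phase. For the two sides there is a reaction energy in electronic energy between the separate, relaxed molecules of the two sides at M06-2X/6-31G(d)//B3LYP-D3(BJ)/def2-SVP in the gas phase that comes to -54.5 kcal/mol. How large is the shift in the barrier? Set against B3LYP-D3(BJ)/def2-SVP, M06-2X/6-31G(d)//B3LYP-D3(BJ)/def2-SVP moves the barrier, counted from the separated molecules, by 1.0 kcal/mol, which counts as about the same, both in electronic energy in the gas phase.

One level remains, and the same questions apply to it. This single point brings a 14.9 kcal/mol barrier in electronic energy above the separated molecules at ωB97X-D/def2-TZVP//B3LYP-D3(BJ)/def2-SVP in the gas phase. Beside it stands a reaction energy in electronic energy between the separate, relaxed molecules of the two sides at ωB97X-D/def2-TZVP//B3LYP-D3(BJ)/def2-SVP in the gas phase that comes to -44.5 kcal/mol. What is the shift against the geometry's own level? Set against B3LYP-D3(BJ)/def2-SVP, ωB97X-D/def2-TZVP//B3LYP-D3(BJ)/def2-SVP raises the barrier, counted from the separated molecules, by 13.4 kcal/mol, both in electronic energy in the gas phase.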